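Look at the reactant `C[CH:2](C)[N:9](O)[C:4](N)=[O:6]` and ask what sits around the atoms that react. C2 is the middle carbon of an isopropyl group: it bears two methyl groups and a hydrogen, and it is bonded to N9. N9 bears a hydroxyl group and is bonded to the carbonyl carbon C4. C4 in turn bears an amino group and the doubly bonded oxygen O6. Now set the product `C[CH:2](C)[O:6]/[C:4](N)=[N:9]\O` beside it. What has changed? The bond C2-N9 breaks and the bond C2-O6 forms. C4-O6 drops to a single bond, and N9-C4 rises to a double bond. Nothing is added and nothing is split off, so the isopropyl group simply sits on the other heteroatom of the same unit. The four reacting atoms C2, N9, C4 and O6 form a ring of four atoms at the transition state.

What would you say about this from the structures alone? A forecaster who saw no number reasoned that a saturated carbon shifting within a four-membered ring should meet an orbitally disfavoured arrangement, so the barrier should be large. The forecaster argued that a secondary carbon could carry a share of positive charge, while the fragment of N9, C4 and O6 was expected to carry the negative charge. It reasoned that such ion-pair character should bring the barrier down somewhat. Both partial bonds to C2 were expected to be long, since the forecaster pictured the migrating carbon as held only weakly on both sides. The forecaster thought that nitrogen would release the alkyl group readily while oxygen would only begin to bind it, so the breaking bond should be the further advanced of the two.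

How long are the two bonds at the saddle point? The calculation gives 2.25 Å for C2-O6 and 2.34 Å for C2-N9 at the transition state. For the forming bond, the forecast of 2.05 Å for C2-O6 came out 0.20 Å too short. For the breaking bond, the forecast of 2.12 Å for C2-N9 came out 0.22 Å too short.

How far has each bond come? A word on terms: by bond order is meant the Wiberg bond order in the IAO basis, by charge the IAO charge, at B3LYP-D3(BJ)/def2-SVP on the data set's geometries. The calculation then gives a C2-O6 bond order of 0.28 at the transition state and a C2-N9 bond order of 0.31. On the shares of change: C2-O6 has made 31% of its change in bond order, and C2-N9 has made 68% of its change in bond order. On which bond is further along: the blind forecast that C2-N9 would be further along than C2-O6 at the transition state holds: at the transition state, C2-O6 is less advanced than C2-N9. What about the two bonds inside the fragment? There the calculation gives an N9-C4 bond order of 1.38 at the transition state and a C4-O6 bond order of 1.36. Where does the charge sit? The calculation puts 0.12 e on C2, -0.31 e on N9 and -0.54 e on O6. And where does the saddle point stand between the two sides? The answer is that on average the two forming and breaking bonds stand at 49% of their change in bond order, and this is a central transition state.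

Now you need energies, and a convention for them: energies are given in electronic energy at B3LYP-D3/TZVP in the gas phase, unless something else is named, and a barrier is counted from the reactant as the data set optimised it on its own. The energies are the RGD1 data set's own, at B3LYP-D3/TZVP; the set assigned the saddle point to this reaction with a trained classifier and reports no path followed from it at a DFT level; bond orders and charges are ours, at B3LYP-D3(BJ)/def2-SVP on the data set's geometries. How high is the climb? The calculation gives a barrier of 64.3 kcal/mol in electronic energy at B3LYP-D3/TZVP in the gas phase (above the reactant as the data set optimised it on its own). Held against that, the blind forecast of 48.0 kcal/mol for the barrier in electronic energy at B3LYP-D3/TZVP in the gas phase (above the reactant as the data set optimised it on its own) came out 16.3 kcal/mol too low. How do the two sides compare? The calculation gives a reaction energy of 16.8 kcal/mol in electronic energy at B3LYP-D3/TZVP in the gas phase (between the molecules of the two sides, each as the data set optimised it on its own). For the way back, it gives a reverse barrier of 47.5 kcal/mol in electronic energy at B3LYP-D3/TZVP in the gas phase (above the product as the data set optimised it on its own).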